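What bonds change in the step `F/[C:8]([CH3:5])=[CH:1]/[CH:7]=[O:9]>>F[C:8](=[CH2:5])/[CH:1]=[CH:7]\[OH:9]`, and what barrier does it have?

C8, the alkene carbon bonded to the methyl carbon C5, bears a fluorine atom. Its double-bond partner C1 bears one hydrogen and the aldehyde carbon C7, and C7 bears one hydrogen and the oxygen O9. The step drawn here, read from left to right, is a [1,5] sigmatropic shift of hydrogen from a methyl group, cis to the carbonyl group, to the oxygen of an enone or enal, giving a dienol. H5 passes from C5 to O9: H5-C5 breaks and H5-O9 forms. C5-C8 rises to a double bond, C8-C1 drops to a single bond, C1-C7 rises to a double bond, and C7-O9 drops to a single bond. The product is a dienol with C5 as its methylene end and O9 as its hydroxyl oxygen.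

One level serves throughout, B3LYP-D3(BJ)/def2-SVP, and the energies are electronic; the structures are the gas-phase ones throughout, and a solvent model is laid on them in single-point calculations; each barrier stands above the reactant at its lowest located minimum. The barrier of this step is 27.6 kcal/mol in the gas phase, 28.6 kcal/mol in a conductor-like polarizable continuum model of acetonitrile, and the shift is +1.0 kcal/mol. Looking at all 169 counted steps of this class, the median of the shifts is +1.1 kcal/mol, and +0.7 kcal/mol to +1.5 kcal/mol is the span of eight in ten; this step, itself counted, lies within that span. With a further step of the class in view, to get the barrier in the conductor-like model of acetonitrile, add 1.1 kcal/mol to the one in the gas phase, plus or minus 0.4 kcal/mol, the span's greatest distance from the median; no error of a continuum model is in that margin, only the spread of the shift. Worked through for this step, 27.6 kcal/mol plus 1.1 kcal/mol equals 28.7 kcal/mol; the barrier computed in the conductor-like model of acetonitrile is 28.6 kcal/mol, a distance of 0.1 kcal/mol, inside the margin; with nothing added the gap would be 1.0 kcal/mol.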